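Let us put the step on the board: `c1(nc2ccc(cc2[nH]1)[N+](=O)[O-])N([C:9]([O:4][C:5]([CH3:1])(C)C)=[O:7])CC>>[O-][N+](=O)c1cc2[nH]c(N([C:9](=[O:4])[OH:7])CC)nc2cc1.C[C:5](=[CH2:1])C`. C9 carries three groups: the carbonyl oxygen O7, the oxygen O4, and a nitrogen that bears an ethyl group and a nitro-substituted benzimidazole ring. O4 links C9 to C5. C5 carries three methyl groups, one of them C1, and H1 is one of the hydrogens on C1.

The drawing shows a loss of isobutene from a tert-butyl carbamate.

Now we list what changes between the drawn structures. O7-H1 forms. O4-C5 breaks, and C1-H1 breaks. C9-O7 becomes a single bond, C9-O4 becomes double, and C5-C1 becomes double. In the reactant H1 sits on C1; in the product that keeps the ring, it sits on O7. That leaves us with open questions. How long are the three bonds at the transition state? What happens around C9 there? What is the barrier, and where does the step end?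

Take the two bonds that break: the optimised structure shows O4-C5 at 1.48 Å at the start of the path and a C1-H1 distance of 1.09 Å in the path's first minimum. The saddle point shows 1.47 Å for O7-H1 and 2.26 Å for O4-C5 and 1.22 Å for C1-H1. For the new hydroxyl group, the computation returns an O7-H1 separation of 0.98 Å at the end of the path.

Lengths are one measure, and we want a second. Here bond orders are Wiberg's, computed with GFN2-xTB. For the two bonds that break we find O4-C5 with a bond order of 0.16 at the saddle and C1-H1 with a bond order of 0.58. On the oxygen side we have O7-H1 with a bond order of 0.23. Around the carbonyl carbon the computation shows C9-O7 with a bond order of 1.40 and C9-O4 with a bond order of 1.42. In the other fragment we find C5-C1 with a bond order of 1.35.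

Now for the energies: the measure is gas-phase electronic energy, from the starting minimum. OrbMol v2 (a neural network potential) gave both energies and geometries. The potential imitates ωB97M-V with def2-TZVPD. A small network taught on like steps at the potential's target DFT level corrected each electronic energy. How high is the saddle point? The calculation shows a barrier that comes to 38.1 kcal/mol. And where does the step end? On the product side we find an 8.4 kcal/mol reaction energy, from start to end of the path, where the products lie together as one complex. One initial conformer lies behind the barrier. Zero-point energy is left out of the electronic energies, and a hydrogen moves in this step. Not drawn is a hydrogen bond at all three points, from a hydrogen on nitrogen to O4.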